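The question is how high the barrier of this step is, and how that number depends on its starting point, level and medium.

In `C[S@@:8](=[O:6])[S:1][CH2:5]c1ncco1`, S8 carries a methyl group and O6 and is bonded to S1. S1 sits on C5, and C5 bears H5 and an oxazole ring. The step as drawn is `C[S@@:8](=[O:6])[S:1][CH2:5]c1ncco1>>C[S:8][OH:6].c1coc([CH:5]=[S:1])n1`. As drawn, from left to right, this step is a syn elimination of a thiosulfinate over five centres, giving a thiocarbonyl compound and a sulfenic acid. H5-O6 forms, and H5-C5 and S1-S8 break. C5-S1 rises to a double bond and S8-O6 drops to a single bond. At the transition state the reacting atoms form a ring of five atoms.

From these structures the forecaster reasoned that the sulfur-sulfur bond was already weak and the sulfinyl oxygen quite basic. The oxazole ring should make H5 more acidic and conjugate with the forming carbon-sulfur double bond. The forecaster concluded that the barrier would lie below that of the analogous sulfoxide elimination. The forecaster judged that forming a strong oxygen-hydrogen bond and a weak carbon-sulfur pi bond would leave the step uphill after the loss of a carbon-hydrogen bond and a weak sulfur-sulfur bond. Thioaldehydes should be poor pi systems and sulfenic acids only modestly stabilized. Conjugation with the oxazole should trim that penalty.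

For the energies, the level is ωB97M-V/def2-TZVP//B3LYP-D3(BJ)/def2-SVP in the gas phase and the energies are given in electronic energy, unless something else is named; a barrier is counted from the reactant at its lowest located minimum. The calculation arrives at a barrier in electronic energy above the reactant at its lowest located minimum at ωB97M-V/def2-TZVP//B3LYP-D3(BJ)/def2-SVP in the gas phase that comes to 26.3 kcal/mol. The blind forecast of 27.0 kcal/mol for the barrier in electronic energy above the reactant at its lowest located minimum at ωB97M-V/def2-TZVP//B3LYP-D3(BJ)/def2-SVP in the gas phase was 0.7 kcal/mol too high, which counts as a hit.

The path has a starting point of its own, and that count yields a barrier in electronic energy above the minimum at the reactant end of the path at ωB97M-V/def2-TZVP//B3LYP-D3(BJ)/def2-SVP in the gas phase that comes to 24.7 kcal/mol.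

The next variable is the level, with the structures kept. On the geometries optimised at B3LYP-D3(BJ)/def2-SVP, the saddle point's and those of the minima on both sides, the barrier in electronic energy above the reactant at its lowest located minimum in the gas phase comes to 17.5 kcal/mol at B3LYP-D3(BJ)/def2-SVP, 23.9 kcal/mol at M06-2X/def2-TZVP, 20.5 kcal/mol at ωB97X-D/def2-SVP and 26.3 kcal/mol at ωB97M-V/def2-TZVP. Two shifts come with this comparison. Set against B3LYP-D3(BJ)/def2-SVP, M06-2X/def2-TZVP//B3LYP-D3(BJ)/def2-SVP raises the barrier, counted from the reactant at its lowest located minimum, by 6.4 kcal/mol, both in electronic energy in the gas phase. Set against B3LYP-D3(BJ)/def2-SVP, ωB97X-D/def2-SVP//B3LYP-D3(BJ)/def2-SVP raises the barrier, counted from the reactant at its lowest located minimum, by 3.0 kcal/mol, both in electronic energy in the gas phase.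

A continuum solvent comes last, each of two solvents under two models. Going from the gas phase to a conductor-like polarizable continuum model of acetonitrile at B3LYP-D3(BJ)/def2-SVP, in electronic energy, lowers the barrier, counted from the reactant at its lowest located minimum, by 1.5 kcal/mol. Going from the gas phase to the SMD (solvation model based on density) continuum model of acetonitrile at B3LYP-D3(BJ)/def2-SVP, in electronic energy, lowers the barrier, counted from the reactant at its lowest located minimum, by 1.6 kcal/mol. With the other solvent, going from the gas phase to a conductor-like polarizable continuum model of toluene at B3LYP-D3(BJ)/def2-SVP, in electronic energy, moves the barrier, counted from the reactant at its lowest located minimum, by 0.8 kcal/mol, which counts as about the same. Going from the gas phase to the SMD (solvation model based on density) continuum model of toluene at B3LYP-D3(BJ)/def2-SVP, in electronic energy, moves the barrier, counted from the reactant at its lowest located minimum, by 0.6 kcal/mol, which counts as about the same.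

The path closes with a reaction energy of 18.4 kcal/mol in electronic energy between the minima at the two ends of the path at ωB97M-V/def2-TZVP//B3LYP-D3(BJ)/def2-SVP in the gas phase. The geometry's own level gives a reaction energy of 4.5 kcal/mol in electronic energy between the minima at the two ends of the path at B3LYP-D3(BJ)/def2-SVP in the gas phase. The separated products give a reaction energy of 21.9 kcal/mol in electronic energy between the separate, relaxed molecules of the two sides at ωB97M-V/def2-TZVP//B3LYP-D3(BJ)/def2-SVP in the gas phase. The blind forecast of 9.0 kcal/mol for the reaction energy in electronic energy between the separate, relaxed molecules of the two sides at ωB97M-V/def2-TZVP//B3LYP-D3(BJ)/def2-SVP in the gas phase was 12.9 kcal/mol too low.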